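`C[C-:8]([N+:4](CC#N)=[CH2:6])[CH:9]=[C:5](C)[CH3:7]`

A: H7-C6 has to form and H7-C7 has to break in this step: `C[C-:8]([N+:4](CC#N)=[CH2:6])[CH:9]=[C:5](C)[CH3:7]>>C/[C:8]([N:4](CC#N)[CH3:6])=[CH:9]/[C:5](C)=[CH2:7]`.

B: Stay with the hydrogen. Name the atoms that lie between C7 and C6.

A: H7 is one of the three hydrogens on C7. The chain from there runs C7, C5, C9, C8, N4, C6. In the reactant C7 is a methyl carbon on C5, and C5 carries a second methyl group and a double bond to C9. C9 bears one hydrogen and is bonded to C8, which bears a formal negative charge and a methyl group of its own. N4 bears a formal positive charge, the cyanomethyl group and a double bond to C6, a methylene carbon.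

B: Now the drawn product, atom by atom.

A: H7 is now one of three hydrogens on C6, which has become a methyl group on a neutral N4. C7 keeps two hydrogens and is a methylene end. No formal charge remains. C7-C5 rises to a double bond, C9-C8 rises to a double bond, C5-C9 drops to a single bond and N4-C6 drops to a single bond. The cyanomethyl group stays on N4, and the methyl groups on C5 and C8 stay where they are.

B: Give the step its name.

A: As drawn, from left to right, this step is a [1,6] shift of hydrogen from a methyl group, cis to the dipole on the far carbon of the vinyl group, to the methylene end of a vinyl azomethine ylide, giving an N-methyl-1-aminodiene.

B: Then set the terms for the numbers.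

A: For the figures that come, the level is B3LYP-D3(BJ)/def2-SVP in the gas phase, the energies are given in electronic energy and a barrier is counted from the minimum at the reactant end of the path, unless something else is named. Alongside that, the bond orders are of Wiberg's kind, in the IAO basis. The path runs in one stage.

B: Where does the transition state lie?

A: 35% of the stretch of the path in which the bonds change lies before the transition state. Look at H7-C6 and H7-C7 on the path: the point at 35% of the stretch of the path in which the bonds change has an electronic energy at B3LYP-D3(BJ)/def2-SVP in the gas phase of 2.0 kcal/mol above the minimum at the reactant end of the path, with 1.57 Å for H7-C6 (bond order 0.31), 1.25 Å for H7-C7 (0.62).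

B: How high is the barrier?

A: The calculation gives a barrier of 2.0 kcal/mol above the minimum at the reactant end of the path, in electronic energy at B3LYP-D3(BJ)/def2-SVP in the gas phase. Beside it stands a barrier of 4.2 kcal/mol above the minimum at the reactant end of the path, in electronic energy at ωB97M-V/def2-TZVP//B3LYP-D3(BJ)/def2-SVP in the gas phase.

B: Is this transition state early or late?

A: Early or late is judged here by the bond orders: on average the two forming and breaking bonds have come 29% of their way at the transition state (early under 40%, late over 60%), which makes it early; the place on the way, in per cent of the stretch, is a second measure.

B: What do H7-C6 and H7-C7 look like at the close of the stretch?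

A: The point at 100% of the stretch of the path in which the bonds change has an electronic energy at B3LYP-D3(BJ)/def2-SVP in the gas phase of 20.5 kcal/mol below the minimum at the reactant end of the path, with 1.10 Å for H7-C6 (bond order 0.89), 1.99 Å for H7-C7 (0.05). The point at 100% of that stretch is not the path's end: its energy stands 6.2 kcal/mol above the minimum at the product end of the path. The step comes with a -26.7 kcal/mol reaction energy between the minima at the two ends of the path, in electronic energy at B3LYP-D3(BJ)/def2-SVP in the gas phase.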